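What has to be known about `NC(=O)C[N:7](C)Cc1ccc(OCc2cccc(c2)Cl)cc1.C([CH2:8][Br:2])=C>>C=C[CH2:8][N@+:7](C)(CC(N)=O)Cc1ccc(OCc2cccc(Cl)c2)cc1.[Br-:2]`? The forecaster thought that two neutral molecules would reach a strongly charge-separated transition state, with N7 attacking C8 and expelling bromide. The barrier should be high with nothing around to ease that separation.

What could bring it down? The forecaster reasoned that the vinyl group next to C8 would overlap with the forming and breaking bonds and lower the barrier. It reasoned that C8 would help too as a primary centre. The carbamoylmethyl arm was thought to make N7 less nucleophilic than a trialkylamine. The forecaster judged the primary amide to be the most important feature. It reasoned that the amide's nitrogen-hydrogen bonds would reach toward the departing bromide and lower the electronic barrier.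

What would have to be paid on top? Joining two molecules into one should add a cost in free energy, and organising the flexible amide arm should add a little more. The forecaster inferred one figure for the barrier from these items.

And the lengths of the changing bonds? The contact with the amide should let the bromide leave a little further. The forecaster expected C8-Br2 to stretch well beyond its normal length. The forecaster expected N7-C8 to stay longer than a finished bond, because the amine with its three substituents would be unable to close in.

The drawing shows an SN2 attack on an alkyl halide by a tertiary amine.

The source of both energies and geometries is a neural network potential, OrbMol v2. Energies are gas-phase free energy (1 atm, 298 K, low modes treated after Grimme), counted from the separated molecules, unless said otherwise.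

How high is the barrier? The calculation arrives at a 38.9 kcal/mol barrier. The blind guess of 26.0 kcal/mol for the barrier lay 12.9 kcal/mol too low. The barrier belongs to one initial conformer.

Now the two changing bonds. GFN2-xTB supplied the Wiberg bond orders and the charges. The optimised saddle point carries a bond order of 0.33 for N7-C8 in the transition structure and a bond order of 0.45 for C8-Br2.

What do the distances say, taking the bond to bromine on its own? The allyl bromide comes with C8-Br2 measuring 1.97 Å at the reactant end of the path. Against that stands C8-Br2 measuring 2.56 Å at the saddle. The forecast of 2.52 Å for C8-Br2 was 0.04 Å too short.

What remains is the new bond, for which the reactants offer no length at all, since N7 and C8 are unbonded there. The ammonium cation carries N7-C8 of length 1.52 Å at the product end. The other picture to set beside it is N7-C8 measuring 2.03 Å in the transition state. The forecast of 2.07 Å for N7-C8 came out 0.04 Å too long. The potential stands in for ωB97M-V with def2-TZVPD.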